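`C[C:4](=[O:2])[N:5](c1ccncc1)[Si:8](C)(C)C>>C/[C:4]([O:2][Si:8](C)(C)C)=[N:5]\c1ccncc1`

`C[C:4](=[O:2])[N:5](C(F)F)[Si:8](C)(C)C>>C/[C:4]([O:2][Si:8](C)(C)C)=[N:5]\C(F)F`

As drawn, from left to right, either reaction is a 1,3-shift of a silyl group from nitrogen to oxygen.

The single change between the two structures: the group on N5, a 4-pyridyl ring in the 4-pyridyl member and a difluoromethyl group in the difluoromethyl member. The pyridine ring has six atoms, one of them nitrogen, and it is attached through the carbon opposite that ring nitrogen. The difluoromethyl group is one carbon carrying two fluorines and a hydrogen. Either way, the group sits directly on N5, one of the reacting atoms. Each reactant is an amide of acetic acid: C4 carries a methyl group, a double bond to O2 and a single bond to N5, and N5 also carries the trimethylsilyl group through Si8. The bond changes are the same in both members: Si8-O2 forms, Si8-N5 breaks, C4-O2 drops to a single bond, and N5-C4 rises to a double bond. Products: each is a silyl imidate. C4 still carries the methyl group, now with O2 bonded to Si8 and a double bond to N5, and N5 holds on to the varied group.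

No lower barrier is named where the two lie within 1.0 kcal/mol; all barriers here are electronic energies in the gas phase; the geometries come from B3LYP-D3(BJ)/def2-SVP for both levels; a barrier means, for both members, the height above the reactant at its lowest located minimum.

At B3LYP/def2-SVP the barrier is 15.1 kcal/mol for the 4-pyridyl member and 17.4 kcal/mol for the difluoromethyl member, a gap of 2.3 kcal/mol with the 4-pyridyl member as the lower.

At B3LYP-D3(BJ)/def2-SVP one finds a barrier of 16.7 kcal/mol for the 4-pyridyl member and of 18.3 kcal/mol for the difluoromethyl member; between the two lies a gap of 1.6 kcal/mol, the 4-pyridyl member being the lower.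

Set against B3LYP/def2-SVP, B3LYP-D3(BJ)/def2-SVP moves the 4-pyridyl member's barrier by +1.6 kcal/mol and the difluoromethyl member's by +0.9 kcal/mol: the gap (the difluoromethyl member's barrier less the 4-pyridyl member's) goes from +2.3 kcal/mol to +1.6 kcal/mol and so moves by 0.7 kcal/mol.

Taking the counted pairs of the class together, 244 pairs of 171 reactions, the same change of level moves a barrier by 1.0 kcal/mol in the median and a pair's gap by 0.2 kcal/mol, sizes without sign; eight of ten gaps move by 0.5 kcal/mol or less; 166 of the pairs have a gap that is called at B3LYP/def2-SVP: at B3LYP-D3(BJ)/def2-SVP the order is kept in 157 of these, turned round in none and too close to call in 9; the class's count takes in this pair too.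

If a further pair of this class is in question, the gap at B3LYP/def2-SVP stands for the gap at B3LYP-D3(BJ)/def2-SVP, give or take 0.5 kcal/mol in eight cases of ten; a single barrier is another matter: its median move, 1.0 kcal/mol, is at least twice the gap's, 0.2 kcal/mol; none of these numbers says how accurate either level is.

This pair's gap moves by 0.7 kcal/mol, beyond the allowance of 0.5 kcal/mol; the pair's order holds: the 4-pyridyl member has the lower barrier at B3LYP/def2-SVP and at B3LYP-D3(BJ)/def2-SVP.

How often such an estimate holds was counted on some computed cases of the class; for further cases it may hold less often.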